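The bonds to watch lie between a chloromethyl ketone and an iron dihydride: `CCCCCCC#CC[C:2](CCl)=[O:5].[FeH2:8]<-1<-2(<-[C-]#[O+])<-[P:7](CC[NH:3]2CC[P:6]1(C(C)C)C(C)C)(C(C)C)C(C)C>>CCCCCCC#CC[C@H:2](CCl)[O-:5].[FeH+:8]<-1<-2(<-[C-]#[O+])<-[P:6](C(C)C)(CC[NH:3]2CC[P:7]1(C(C)C)C(C)C)C(C)C`. By the drawing, C2-H8a forms, and Fe8-H8a breaks. As drawn, the step is a hydride transfer from iron to a carbonyl carbon, which gives an ion pair. At the start the two molecules lie together as a single complex. The source of the coordinates and energies is OrbMol v2 (a neural network potential). The ketone carries a chloromethyl group on C2 and a chain with a triple bond. This is one step of the cycle, from a complex treated as formed. In the starting complex Fe8 bears carbon monoxide and an amine pincer with two diisopropylphosphino arms. Ethylene bridges join N3 to P6 and to P7, and Fe8 also carries the hydrogens H8b and H8a.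

The forecaster saw the drawing, the kind of step, the method and a note on the starting form, but no number. The forecaster read Fe8 as a low-spin centre, with H8b opposite H8a and the bond from iron to H8a already weakened and strongly hydridic. It took the phosphine arms and the amine to push electron density onto the metal, with the lone carbon monoxide pulling only a little back. It judged the ketone an unusually good acceptor, as the chloromethyl group beside C2 withdrew electrons and helped the developing alkoxide, while H3 on the amine held O5 and gripped harder as charge built on oxygen. From this it expected a low barrier. Charge separation in the gas phase was the main cost, but it reasoned that the ions stayed in tight contact, with the alkoxide clamped to H3 beside the cationic iron, and it settled on a step slightly downhill. Given a low barrier and mild exothermicity, it expected an early to central saddle point, with the iron hydride stretched only a little and the distance from C2 to H8a still long.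

The calculation comes next. OrbMol v2 aims to copy ωB97M-V/def2-TZVPD, and a small network taught at this level on like steps corrected its electronic energies. The complex was taken as a singlet throughout. Gas-phase electronic energy is meant, measured from the first minimum. The step climbs over a 4.9 kcal/mol barrier. Just one starting arrangement and conformer of the partners was followed. The second minimum sits 4.6 kcal/mol below the first. That leaves a return barrier of 9.5 kcal/mol. Zero-point energy is not part of the electronic energies, and a hydrogen moves in this step.

The geometry follows. C2-H8a measures 1.76 Å at the top, and Fe8-H8a is 1.65 Å at the top. O5···H3 is 1.94 Å at the top, and N3-H3 measures 1.02 Å at the top. O5-C2 comes to 1.24 Å at the top. Around the metal, the remaining ligands read as follows. Fe8-H8b reads 1.55 Å at the top, and Fe8-N3 is 2.07 Å at the top. At the top Fe8-P6 measures 2.21 Å, and at the top Fe8-P7 reads 2.19 Å. Bond lengths at the start and the end are left out, as too few were checked. Though it is not drawn, at the end H8a is still held by Fe8 as well. H3 stays on N3, and at the end it holds O5 in an ion pair, and its own move was not followed.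

Last come the verdicts on the forecast. On the barrier the forecaster offered 9.5 kcal/mol, which is 4.6 kcal/mol too high. The guess of -3.0 kcal/mol for end minus start lay 1.6 kcal/mol too high. The guess for C2-H8a at the transition state, 1.70 Å, proved 0.06 Å too short. The guess of 1.63 Å for Fe8-H8a at the saddle came out 0.02 Å too short.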